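Two bonds have to change in `Fc1cccc(/[CH:2]=[CH:4]\[CH2:6][N:9]=[N+:7]=[N-:3])c1>>Fc1cccc([C@@H:2]([N:3]=[N+:7]=[N-:9])[CH:4]=[CH2:6])c1`: N3-C2 forms and N9-C6 breaks. As drawn, from left to right, this step is a [3,3]-sigmatropic shift of an allylic azide (Winstein rearrangement). The reactant is an allylic azide: C6 is a methylene carbon that bears the azide group through N9, and it is joined to C4, which is doubly bonded to C2. C2 carries a hydrogen and a phenyl ring with fluorine meta to the point of attachment, and across the C2-C4 double bond this ring and C6 are drawn cis. The azide chain runs N9, N7, N3, with N7 formally positive and the free end, N3, formally negative. In the product N3 is the atom bonded to carbon and N9 is the free end, now bearing the formal negative charge, with N7 formally positive. C4-C2 drops to a single bond and C6-C4 rises to a double bond, which leaves C6 as the terminal methylene of a vinyl group on C2. C2 is now a stereocentre, bonded to hydrogen, the aryl ring, N3 and C4, and it is drawn as a single enantiomer. No structure was relaxed in a solvent model: each such model acts on the gas-phase geometries as they are; as its zero a barrier has the reactant at its lowest located minimum; all barriers rest on electronic energies from B3LYP-D3(BJ)/def2-SVP. For this step the calculation gives a barrier of 26.6 kcal/mol in the gas phase and of 25.2 kcal/mol in a conductor-like polarizable continuum model of acetonitrile; that makes a shift of -1.4 kcal/mol. In the class as counted, 140 steps, a median shift of -1.7 kcal/mol is found, and a span of -2.6 kcal/mol to -0.7 kcal/mol for eight of ten; this step, itself counted, lies within that span. When a further step of the class is taken up, the class's rule gives that step's barrier in the conductor-like model of acetonitrile as the one in the gas phase less 1.7 kcal/mol, in most cases within 1.0 kcal/mol (so far does the span reach from its median); the margin takes up the spread of the shift: how near a continuum model comes to a real solvent is another matter; with 1.0 kcal/mol of margin on 1.7 kcal/mol, eight cases of ten share the sign of the shift, while its size runs from -2.6 kcal/mol to -0.7 kcal/mol. This step's barrier by the rule is 26.6 kcal/mol less 1.7 kcal/mol, which is 24.9 kcal/mol; in the conductor-like model of acetonitrile the calculation finds 25.2 kcal/mol; the two lie 0.3 kcal/mol apart, inside the margin; with nothing taken off the gap would be 1.4 kcal/mol.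

How often such an estimate holds was counted on some computed cases of the class; for further cases it may hold less often.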